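A: The forecaster could see the structures, the bonds that change, the level and the medium, and it could see no number of the calculation.

B: So it worked from the drawings and the list of bonds. What is drawn?

A: This step: `CC(=O)[C@@:3]1(C(F)(F)F)[CH2:1][C:8](=O)[O:5]1>>CC(=O)[C:3](C(F)(F)F)=[O:5].O=[C:8]=[CH2:1]`. 

As drawn, from left to right, this step is a [2+2] cycloreversion of a beta-lactone to a ketene and a carbonyl compound.

B: Take me round the ring.

A: The lactone is drawn as a four-membered ring. Round it run C3, C1, C8 and O5. C3 carries an acetyl group and the trifluoromethyl group. C1 is the methylene, and C8 carries the carbonyl oxygen.

B: And what has to change in that ring?

A: C1-C3 breaks and O5-C8 breaks. C1-C8 rises to a double bond in the ketene. C3-O5 rises to a double bond in the other fragment, which keeps the acetyl group and the trifluoromethyl group.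

B: What did the forecaster make of the height of this step?

A: The forecaster reasoned that the bonding would have to reorganise at a real cost. It argued that the trifluoromethyl group would fight positive charge at C3. It expected the acetyl group to help only a little. The forecaster judged that the fragment built on C3 would give only weak stabilisation, and it concluded that this should push the barrier upward.

B: Where did that leave the two breaking bonds?

A: The forecaster reasoned that negative charge on C1 would be spread onto the C8 carbonyl as C1-C3 stretched. It expected C3 to share its positive character with O5. The forecaster concluded that C1-C3 should be stretched far, while O5-C8 should be only moderately elongated.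

B: And the overall look of the saddle point?

A: The forecaster reasoned that the developing double bonds would be advanced by then, and it concluded that the transition state should be central.

B: Now the calculation. How high is the climb?

A: The level is ωB97M-V/def2-TZVP//B3LYP-D3(BJ)/def2-SVP in the gas phase and the energies are given in electronic energy, unless something else is named; a barrier is counted from the minimum at the reactant end of the path. Across the whole step comes a reaction energy in electronic energy between the minima at the two ends of the path at ωB97M-V/def2-TZVP//B3LYP-D3(BJ)/def2-SVP in the gas phase that comes to 35.9 kcal/mol. The climb comes out as a barrier of 51.6 kcal/mol in electronic energy above the minimum at the reactant end of the path at ωB97M-V/def2-TZVP//B3LYP-D3(BJ)/def2-SVP in the gas phase. The blind forecast of 44.0 kcal/mol for the barrier in electronic energy above the minimum at the reactant end of the path at ωB97M-V/def2-TZVP//B3LYP-D3(BJ)/def2-SVP in the gas phase lies 7.6 kcal/mol under the calculated value.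

B: Next, the carbon-carbon bond of the ring.

A: The optimised geometries have C1-C3 measuring 1.53 Å at the reactant end of the path, then C1-C3 measuring 1.74 Å at the transition state. The forecast of 2.15 Å for C1-C3 is 0.41 Å longer than the calculated value.

B: And the carbon-oxygen bond that opens the ring?

A: In the calculation this one starts with O5-C8 measuring 1.39 Å at the reactant end of the path, then comes O5-C8 measuring 2.40 Å at the transition state. The forecast of 1.75 Å for O5-C8 is 0.65 Å shorter than the calculated value.

B: Now the look of the saddle point, bond by bond.

A: By bond order is meant the Wiberg bond order in the IAO basis, by charge the IAO charge, at B3LYP-D3(BJ)/def2-SVP. For the pair that opens the ring, the computed values are a bond order of 0.63 for C1-C3 at the transition state and a bond order of 0.11 for O5-C8. The remaining two ring bonds show a bond order of 1.27 for C1-C8 and a bond order of 1.32 for C3-O5.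

B: How far along is each of the opening pair?

A: C1-C3 has made 36% of its change in bond order. O5-C8 has made 89% of its change in bond order. The two breaking bonds have made 63% of their change in bond order on average. The step carries a synchronicity of 0.58 at the transition state.

B: What do the ring oxygen and the carbonyl carbon carry?

A: O5 has -0.37 e on O5 at the reactant end of the path, then -0.64 e on O5 at the transition state. The guess that C3 would share its positive character with O5 does not hold: O5 becomes more negative. C8 has 0.53 e on C8 at the reactant end of the path, then 0.59 e on C8 at the transition state.

B: And the course of the path?

A: Along the path the bonds change in one stage. Along the path C1-C3 lags behind O5-C8. The blind forecast that the transition state would be central does not hold: the saddle point is late.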